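`CC(=O)/[CH:2]=[N+:4](\C)[CH2-:7].C[C:6](CO)=[CH2:3]`

Two bonds have to be made in this step, C2-C3 and C7-C6, and no bond has to be broken outright. C3-C6 drops to a single bond, and so does C2-N4. Here is what goes in and what comes out: `CC(=O)/[CH:2]=[N+:4](\C)[CH2-:7].C[C:6](CO)=[CH2:3]>>CC(=O)[C@@H:2]1[N:4](C)[CH2:7][C@:6](C)(CO)[CH2:3]1`. As drawn, from left to right, this step is a 1,3-dipolar cycloaddition of an azomethine ylide to an alkene.

Take the two partners one at a time, the way I would on a sketch pad. One partner, `[CH2-:7]/[N+:4](C)=[CH:2]/C(C)=O`, is a chain of three atoms around nitrogen: C2 on one side, N4 in the middle, C7 on the other. N4 carries the formal positive charge and a methyl group. C7 is a methylene carbon with the formal negative charge. C2 carries one hydrogen and an acetyl group. The other partner, `[CH2:3]=[C:6](C)CO`, is an alkene. C3 is its methylene end. C6 is the other alkene carbon, and it bears a methyl group and a hydroxymethyl group.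

Going by the labels, C2 joins C3 and C7 joins C6, so the two partners become one ring. The product `CC(=O)[C@H:2]1[CH2:3][C@@:6](C)(CO)[CH2:7][N:4]1C` holds a five-membered ring with one nitrogen. Going round it in the drawing, the atoms are C2, C3, C6, C7 and N4. In that drawing N4 and C7 carry no formal charges, and C6 has four carbon neighbours. The calculation follows the exo form of this step, with the acetyl carbonyl group s-cis to the C2-N4 double bond.

What I want from the path is plain: how high the climb is and where on the way the top lies. For the numbers, unless the sentence names something else, read every energy as electronic energy at B3LYP-D3(BJ)/def2-SVP in the gas phase and every barrier as measured from the complex of the two partners. By bond order is meant the Wiberg bond order in the IAO basis.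

The atom pairs to watch are C2 with C3 and C7 with C6. 1% of the way along the stretch of the path in which the bonds change, the electronic energy at B3LYP-D3(BJ)/def2-SVP in the gas phase lies 2.4 kcal/mol above the complex of the two partners; C2-C3 measures 2.80 Å (bond order 0.06), C7-C6 measures 2.84 Å (0.06).

How high is the climb? The calculation puts it at a 7.4 kcal/mol barrier at B3LYP-D3(BJ)/def2-SVP in the gas phase, in electronic energy, above the complex of the two partners. Beside that stands a 9.4 kcal/mol barrier at ωB97M-V/def2-TZVP//B3LYP-D3(BJ)/def2-SVP in the gas phase, in electronic energy, above the complex of the two partners.

Where does the transition state lie? The transition state is reached at 42% of the stretch of the path in which the bonds change. What do C2-C3 and C7-C6 measure there? 42% of the way along the stretch of the path in which the bonds change, the electronic energy at B3LYP-D3(BJ)/def2-SVP in the gas phase lies 7.4 kcal/mol above the complex of the two partners; C2-C3 measures 2.43 Å (bond order 0.27), C7-C6 measures 2.28 Å (0.31). How far have the bond changes come at that point? Judged by how far the bond changes have come at the transition state, 30% on average (under 40% early, over 60% late), the transition state is early; the per cent of the stretch says where it lies on the way, which is another measure. In this calculation, the path has a single stage.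

Now look once more at C2-C3 and C7-C6. 97% of the way along the stretch of the path in which the bonds change, the electronic energy at B3LYP-D3(BJ)/def2-SVP in the gas phase lies 29.5 kcal/mol below the complex of the two partners; C2-C3 measures 1.73 Å (bond order 0.89), C7-C6 measures 1.61 Å (0.93). From the point at 97% of that stretch the energy has 12.4 kcal/mol yet to fall to the minimum at the product end of the path. The step as a whole carries a reaction energy of -41.9 kcal/mol at B3LYP-D3(BJ)/def2-SVP in the gas phase, in electronic energy, between the minima at the two ends of the path. On the same geometries the more reliable ωB97M-V/def2-TZVP gives this step a reaction energy of -51.3 kcal/mol.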